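`CC(C)(C)[C:1](=[CH2:8])[CH2:6][N:7]=[N+:9]=[N-:5]`

A tert-butyl group stands on C1, the inner carbon of the alkene. C1 carries two further carbons: the terminal methylene C8, joined to it by the drawn double bond, and the methylene C6, which bears the azide group through N7. Along the azide group the atoms run N7, N9, N5, with N9 in the middle and N5 at the free end. Read from C8, the reacting chain runs through C1, C6, N7 and N9 to N5, so its two ends are C8 and N5. The tert-butyl group lies on neither end of the allyl unit; it stands on C1, one bond from C6 and one bond from C8.

The reaction as drawn is `CC(C)(C)[C:1](=[CH2:8])[CH2:6][N:7]=[N+:9]=[N-:5]>>CC(C)(C)[C:1]([CH2:8][N:5]=[N+:9]=[N-:7])=[CH2:6]`. N5-C8 forms and N7-C6 breaks. C6-C1 rises to a double bond, and C1-C8 drops to a single bond. The azide group now hangs on C8 through N5, with N7 at its free end. As drawn, from left to right, this step is a [3,3]-sigmatropic shift of an allylic azide (Winstein rearrangement). The molecules on the two sides of this step are the same, though atoms have changed places: the step is degenerate.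

The structures leave the energy of the path open. How high does the saddle point stand above the reactant, and what number does each level put on it? The saddle point and the minima on both sides were optimised at B3LYP-D3(BJ)/def2-SVP, and every other level is a single point on those geometries. The setting, unless another is named: electronic energy, B3LYP-D3(BJ)/def2-SVP, the gas phase, with a barrier measured from the reactant at its lowest located minimum. The calculation gives a barrier that comes to 24.8 kcal/mol in electronic energy above the reactant at its lowest located minimum at B3LYP-D3(BJ)/def2-SVP in the gas phase. The first single point yields a barrier that comes to 22.7 kcal/mol in electronic energy above the reactant at its lowest located minimum at B3LYP-D3(BJ)/def2-TZVP//B3LYP-D3(BJ)/def2-SVP in the gas phase. The sequence continues with a barrier that comes to 27.0 kcal/mol in electronic energy above the reactant at its lowest located minimum at M06-2X/6-311+G(d,p)//B3LYP-D3(BJ)/def2-SVP in the gas phase. A change of basis set then brings a barrier that comes to 27.4 kcal/mol in electronic energy above the reactant at its lowest located minimum at M06-2X/def2-TZVP//B3LYP-D3(BJ)/def2-SVP in the gas phase. The remaining single point returns a barrier that comes to 27.7 kcal/mol in electronic energy above the reactant at its lowest located minimum at PBE0-D3(BJ)/def2-SVP//B3LYP-D3(BJ)/def2-SVP in the gas phase.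

What energy separates the two ends of the path? The optimised minima stand at a reaction energy of 0.0 kcal/mol in electronic energy between the reactant and the product, each at its lowest located minimum at B3LYP-D3(BJ)/def2-SVP in the gas phase. The first single point yields a reaction energy of 0.0 kcal/mol in electronic energy between the reactant and the product, each at its lowest located minimum at B3LYP-D3(BJ)/def2-TZVP//B3LYP-D3(BJ)/def2-SVP in the gas phase. Then come a reaction energy of 0.0 kcal/mol in electronic energy between the reactant and the product, each at its lowest located minimum at M06-2X/6-311+G(d,p)//B3LYP-D3(BJ)/def2-SVP in the gas phase and a reaction energy of 0.0 kcal/mol in electronic energy between the reactant and the product, each at its lowest located minimum at M06-2X/def2-TZVP//B3LYP-D3(BJ)/def2-SVP in the gas phase. The remaining single point returns a reaction energy of 0.0 kcal/mol in electronic energy between the reactant and the product, each at its lowest located minimum at PBE0-D3(BJ)/def2-SVP//B3LYP-D3(BJ)/def2-SVP in the gas phase.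

How large is the shift in the barrier at each single point, set against the level of the geometry? Taking the levels in the same sequence, in electronic energy in the gas phase, the change from B3LYP-D3(BJ)/def2-SVP to B3LYP-D3(BJ)/def2-TZVP//B3LYP-D3(BJ)/def2-SVP lowers the barrier, counted from the reactant at its lowest located minimum, by 2.1 kcal/mol. For the next single point, in electronic energy in the gas phase, the change from B3LYP-D3(BJ)/def2-SVP to M06-2X/6-311+G(d,p)//B3LYP-D3(BJ)/def2-SVP raises the barrier, counted from the reactant at its lowest located minimum, by 2.2 kcal/mol. With the change of basis set, in electronic energy in the gas phase, the change from B3LYP-D3(BJ)/def2-SVP to M06-2X/def2-TZVP//B3LYP-D3(BJ)/def2-SVP raises the barrier, counted from the reactant at its lowest located minimum, by 2.6 kcal/mol. For the remaining single point, in electronic energy in the gas phase, the change from B3LYP-D3(BJ)/def2-SVP to PBE0-D3(BJ)/def2-SVP//B3LYP-D3(BJ)/def2-SVP raises the barrier, counted from the reactant at its lowest located minimum, by 2.9 kcal/mol.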